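`CN(C)C(=O)[C:4]1=[CH:3][C@@H:10]2[C:11](C(F)(F)F)=[CH:9][C@H:2]1[C:1](=O)[O:6]2`

The dimethylamide group sits on C4, which carries a double bond to C3 and a single bond to C2. The trifluoromethyl group sits on C11, which carries a double bond to C9 and a single bond to C10. C2 and C10 each hold one end of a bridge made of the carbonyl carbon C1 and the ring oxygen O6. The whole reaction as drawn is `CN(C)C(=O)[C:4]1=[CH:3][C@@H:10]2[C:11](C(F)(F)F)=[CH:9][C@H:2]1[C:1](=O)[O:6]2>>O=[C:1]=[O:6].CN(C)C(=O)[c:4]1[cH:2][cH:9][c:11](C(F)(F)F)[cH:10][cH:3]1`.

Which bonds go? The two that break are C2-C1 and C10-O6. The bridge leaves as carbon dioxide, and the remaining ring becomes a benzene ring bearing both groups. The step drawn here, read from left to right, is a retro-Diels-Alder loss of carbon dioxide from the bicyclic adduct of a 2-pyrone and an alkyne.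

What should the energies look like? The forecaster reasoned that the ring taking shape as the bonds break should stabilise the transition state, and it expected that help to hold the barrier down with two bonds breaking at once. It reasoned that the benzene ring, the stable carbon dioxide and the opened bicycle should all favour the products strongly.

How high is the climb, then? The level is ωB97M-V/def2-TZVP//B3LYP-D3(BJ)/def2-SVP in the gas phase and the energies are given in electronic energy, unless something else is named; a barrier is counted from the reactant at its lowest located minimum. The calculation gives a barrier of 21.8 kcal/mol in electronic energy above the reactant at its lowest located minimum at ωB97M-V/def2-TZVP//B3LYP-D3(BJ)/def2-SVP in the gas phase. The blind forecast of 24.0 kcal/mol for the barrier in electronic energy above the reactant at its lowest located minimum at ωB97M-V/def2-TZVP//B3LYP-D3(BJ)/def2-SVP in the gas phase lies 2.2 kcal/mol over the calculated value.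

Does that number change with the kind of energy? The first refinement brings a barrier of 19.9 kcal/mol in electronic energy with zero-point energy above the reactant at its lowest located minimum at ωB97M-V/def2-TZVP//B3LYP-D3(BJ)/def2-SVP in the gas phase. The enthalpy of activation is the difference in enthalpy between the transition state and the reactant, which puts the thermal energy of motion and the pressure-volume term on top of the zero-point energy. The next entry is a barrier of 20.1 kcal/mol in enthalpy above the reactant at its lowest located minimum at ωB97M-V/def2-TZVP//B3LYP-D3(BJ)/def2-SVP in the gas phase. Free energy then stands at a barrier of 19.6 kcal/mol in free energy (harmonic, 1 atm) above the reactant at its lowest located minimum at ωB97M-V/def2-TZVP//B3LYP-D3(BJ)/def2-SVP in the gas phase. The low modes, treated apart, give a barrier of 19.7 kcal/mol in free energy (low modes after Grimme, 1 atm) above the reactant at its lowest located minimum at ωB97M-V/def2-TZVP//B3LYP-D3(BJ)/def2-SVP in the gas phase. The standard state remains: the harmonic treatment has a barrier of 19.6 kcal/mol in free energy (harmonic, 1 M) above the reactant at its lowest located minimum at ωB97M-V/def2-TZVP//B3LYP-D3(BJ)/def2-SVP in the gas phase. The low-mode treatment has a barrier of 19.7 kcal/mol in free energy (low modes after Grimme, 1 M) above the reactant at its lowest located minimum at ωB97M-V/def2-TZVP//B3LYP-D3(BJ)/def2-SVP in the gas phase.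

From where is the climb counted? Every barrier so far starts from the zero named above. A second starting point gives a barrier of 20.7 kcal/mol in electronic energy above the minimum at the reactant end of the path at ωB97M-V/def2-TZVP//B3LYP-D3(BJ)/def2-SVP in the gas phase.

And where does the step lead? The path ends at a reaction energy of -49.2 kcal/mol in electronic energy between the minima at the two ends of the path at ωB97M-V/def2-TZVP//B3LYP-D3(BJ)/def2-SVP in the gas phase. Its companion figure is a reaction energy of -54.0 kcal/mol in electronic energy between the minima at the two ends of the path at B3LYP-D3(BJ)/def2-SVP in the gas phase. A further count gives a reaction energy of -43.2 kcal/mol in electronic energy between the separate, relaxed molecules of the two sides at ωB97M-V/def2-TZVP//B3LYP-D3(BJ)/def2-SVP in the gas phase. The blind forecast of -56.0 kcal/mol for the reaction energy in electronic energy between the separate, relaxed molecules of the two sides at ωB97M-V/def2-TZVP//B3LYP-D3(BJ)/def2-SVP in the gas phase lies 12.8 kcal/mol under the calculated value.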